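`C[C:9]1(C)[C:5](=O)[O:2][C@@H:8]1c1ccc(C(F)(F)F)cc1`

A: C9 carries two methyl groups, and C8 carries one hydrogen and a phenyl ring with a trifluoromethyl group para to the attachment point. C5 is a carbonyl carbon bonded to C9, and O2 joins C5 to C8.

B: And the whole step as drawn?

A: The step is `C[C:9]1(C)[C:5](=O)[O:2][C@@H:8]1c1ccc(C(F)(F)F)cc1>>C[C:9](C)=[C:5]=O.FC(F)(F)c1ccc([CH:8]=[O:2])cc1`.

B: Walk me round the ring on the left-hand side.

A: C9 is bonded to C5, C5 to O2, O2 to C8, and C8 back to C9. That is a ring of four atoms, a lactone. The carbonyl oxygen is exocyclic and stays bonded to C5.

B: Which ring bonds have to go to reach the right-hand side?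

A: C9-C8 breaks and O2-C5 breaks. These two bonds share no atom, so the ring falls into two fragments of two ring atoms each.

B: What becomes of the two ring bonds that remain?

A: C9-C5 rises to a double bond, and C8-O2 rises to a double bond.

B: So each fragment is a complete molecule?

A: Yes. C9 and C5 keep the two methyl groups and the carbonyl oxygen, which gives the ketene `CC(C)=C=O`. C8 and O2 keep the hydrogen and the substituted phenyl ring, which gives the aldehyde `O=Cc1ccc(C(F)(F)F)cc1`.

B: Does anything change outside those four atoms?

A: The trifluoromethyl group, the phenyl ring and the methyl groups carry no changed bond. C8 is the one stereocentre of the reactant, and as the aldehyde carbon it is a stereocentre no longer.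

B: And does any bond form between atoms that were apart?

A: Two bonds break and none forms; the remaining changes are changes of bond order.

B: How high is the step?

A: Energies are electronic, at B3LYP-D3(BJ)/def2-SVP; the barrier is counted from the minimum at the reactant end of the path; each number in a solvent rests on single points at the gas-phase geometries and is set against the gas phase; 0.5 kcal/mol or less counts as about the same. The calculation assigns the ring cleavage a barrier of 52.2 kcal/mol in the gas phase.

B: Acetonitrile raises the barrier by 1.2 kcal/mol in the conductor-like model and raises it by 1.6 kcal/mol in SMD.

A: Toluene raises the barrier by 0.7 kcal/mol in the conductor-like model and raises it by 0.8 kcal/mol in SMD.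

B: Acetonitrile and toluene leave the barrier about where the other does, 0.5 kcal/mol apart, both in the conductor-like model.

A: By charge is meant the IAO charge.

B: The labelled atoms are C9, C5, O2 and C8 of the ring as drawn, where C9-C8 and O2-C5 break and C9-C5 and C8-O2 rise to double bonds.

A: The labelled atoms bear 0.15 e more charge, whatever its sign, at the transition state than at the reactant end of the path. Take 100 steps computed alike whose labelled atoms bear over 0.10 e more charge, signs aside, at the transition state: acetonitrile in the conductor-like model lowers the barrier in 62 of them, leaves it about the same in 21 and raises it in 17; this step is among the 17 with the higher barrier; in SMD acetonitrile raises this step's barrier. B3LYP-D3(BJ)/def2-SVP puts this step's gas-phase barrier too low: on the same geometries ωB97M-V/def2-TZVP gives 60.5 kcal/mol.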